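`C[C:8]#[N+:2][CH2-:7].C/[CH:5]=[CH:3]/C=O`

Let us take this one slowly, bond by bond. Two bonds have to be made: C8-C5 forms, and C7-C3 forms. Nothing is marked as breaking. Look at the whole reaction, `C[C:8]#[N+:2][CH2-:7].C/[CH:5]=[CH:3]/C=O>>C[C:8]1=[N:2][CH2:7][C@@H:3](C=O)[C@@H:5]1C`, and find the labelled atoms with me.

The one partner is `C[C:8]#[N+:2][CH2-:7]`. You see a chain of three reacting atoms in it: C7, a methylene end with a formal negative charge; N2, with a formal positive charge; and C8, which carries a methyl group and is drawn with a triple bond to N2. The other partner is `C/[CH:5]=[CH:3]/C=O`. Its double bond runs between C5 and C3. C5 bears a methyl group, C3 bears the aldehyde group. In the product, `C[C:8]1=[N:2][CH2:7][C@@H:3](C=O)[C@@H:5]1C`, C8 is joined to C5 and C7 is joined to C3, so a ring closes. Count it as drawn: C8, N2, C7, C3, C5, a ring of five. C5-C3 drops to a single bond in that drawing, and C8-N2 drops from a triple to a double bond.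

What is open, then? How high is the climb? Where on the path does the transition state lie? And how do the two new bonds stand at each point that you visit?

Two conventions, and then you walk. For the bonds, the charges are IAO charges and the bond orders are of Wiberg's kind, in the IAO basis. For the energies, barriers are counted from the complex of the two partners; unless something else is named they are given in electronic energy, in the gas phase, at B3LYP-D3(BJ)/def2-SVP.

Begin at the reactant end and look at the two gaps that have to close, the one from C8 to C5 and the one from C7 to C3. How wide are they there, and what does the energy say? 3% into the stretch of the path in which the bonds change, the electronic energy at B3LYP-D3(BJ)/def2-SVP in the gas phase stands at 2.0 kcal/mol above the complex of the two partners; C8-C5 is 2.69 Å long (bond order 0.09), C7-C3 is 3.04 Å long (0.04).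

Keep your eyes on those same two distances and their bond orders, and move on to the top of the profile. Where is it? In the calculation, the transition state lies at 35% of the stretch of the path in which the bonds change. What does the molecule look like at that place? 35% into the stretch of the path in which the bonds change, the electronic energy at B3LYP-D3(BJ)/def2-SVP in the gas phase stands at 4.1 kcal/mol above the complex of the two partners; C8-C5 is 2.33 Å long (bond order 0.26), C7-C3 is 2.71 Å long (0.14). How is such a position to be called? Judged by how far the bond changes have come, the transition state is early.

Now the question of how the changes are spread over the path. Do you find a pause anywhere, a resting place between the two closures? Along the path the bonds change in one stage. For each new bond you can also ask where its midpoint comes: C8-C5 reaches half of its change at 51% of the stretch of the path in which the bonds change, and C7-C3 reaches half of its change at 64% of that stretch.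

That leaves the height of the climb. The path you have just walked has a barrier of 4.1 kcal/mol in electronic energy above the complex of the two partners at B3LYP-D3(BJ)/def2-SVP in the gas phase. On the same geometries, the second method yields a barrier of 6.2 kcal/mol in electronic energy above the complex of the two partners at ωB97M-V/def2-TZVP//B3LYP-D3(BJ)/def2-SVP in the gas phase.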